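`FC(F)(F)c1n[nH][c:4]([C:2]([NH:1][c:7]2nnc(-c3cccs3)o2)=[O:3])[cH:5]1`

A pyrazole ring, with a trifluoromethyl group on its far side and a ring nitrogen bearing hydrogen next to C4, holds carbonyl carbon C2 through ring atom C4. A five-membered oxadiazole ring, with a thiophene ring at its far end, holds N1 through ring atom C7, and H1 is the other group on N1. That is `FC(F)(F)c1n[nH][c:4]([C:2]([NH:1][c:7]2nnc(-c3cccs3)o2)=[O:3])[cH:5]1`, compound P.

In `COc1ncccc1-c1cn2c(C)nnc2[c:12]([NH:9][C:8](C2CCCCC2)=[O:11])c1`, compound Q, a cyclohexyl ring holds carbonyl carbon C8, and a six-membered ring holds N9 through ring atom C12, with H9 as the other group on N9. That six-membered ring shares an edge with a five-membered triazole ring bearing a methyl group, and C12 sits next to the shared edge. Further out, the same six-membered ring carries a pyridine ring with a methoxy group.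

The two moving parts look alike in outline: each joins a carbonyl carbon to a nitrogen, and each nitrogen holds one hydrogen and one ring. They part ways on the carbonyl side, where compound P has an aromatic five-membered ring and compound Q a saturated six-membered one. They part on the nitrogen side too: C7 stands between a ring nitrogen and a ring oxygen, while C12 stands between two ring carbons.

Each shows a turn around the bond from carbon to nitrogen of an N-aryl amide. We can follow each one through three points: the starting form, the top of the barrier and the final form. A neural network potential named OrbMol v2 gave coordinates and energies.

Take compound P first, and watch N1 and its two partners as the bond turns. C7 and H1 of compound P trade places: C7 is on the side of O3 in the starting form, H1 in the final form. At the top of the barrier both groups on N1 of compound P lean toward O3, one on each face of the carbonyl plane. In the starting form the torsion angle O3-C2-N1-H1 of compound P is about 165°, at the top of the barrier 65°, in the final form about 10°. At the top of the barrier the torsion O3-C2-N1-C7 of compound P comes to -62°; it is about 5° in the starting form and about -170° in the final form. C2-N1 of compound P reads 1.45 Å at the top of the barrier, against 1.38 Å in the starting form and 1.38 Å in the final form. The total of the bond angles around N1 of compound P moves from 357° through about 335° at the top of the barrier to 360°. In the starting form C2-O3 of compound P is 1.21 Å, at the top of the barrier 1.20 Å, in the final form 1.21 Å. At the top of the barrier the twist about C2-C4 (zero when flat) of compound P comes to about 0°; it is about 5° in the starting form and about 15° in the final form. The group joined through N1-C7 of compound P turns as well.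

Now for the energy of that journey. Gas-phase electronic energy is meant, measured from the first minimum. The climb takes an 11.3 kcal/mol barrier for compound P, set against a barrier of 10.2 kcal/mol for the way back of compound P. A single starting conformer stands behind each barrier. Counted from the start, the final form of compound P is 1.1 kcal/mol higher.

Compound Q runs the same course, with its cyclohexyl ring on one end of the bond and its fused rings on the other. The side of O11 of compound Q is held by C12 in the starting form and by H9 in the final form. C8-N9 of compound Q reads 1.47 Å at the top of the barrier, against 1.37 Å in the starting form and 1.38 Å in the final form. The group joined through C12-N9 of compound Q turns as well. Its climb takes a barrier of 16.6 kcal/mol for compound Q. The end of compound Q lies 7.9 kcal/mol above the start.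

Keep in mind how these paths were drawn. Each molecule has one computed transition state here, and more may exist. The reference behind the model is worth writing down as well. OrbMol v2 mimics ωB97M-V in def2-TZVPD. Now set the two side by side, starting from the rings listed at the top. These molecules differ in more than the groups next to the axis. Which of the two has to climb further? Compound Q has the higher barrier, 5.3 kcal/mol above that of compound P.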